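Bonds to sort out in `C/[N:1]=[N+:9](\C)[N-:5]C1CC1.C1C[CH:2]=[CH:4]O1>>C[N:1]1[N:9](C)[N:5](C2CC2)[C@@H:2]2CCO[C@H:4]12`: N1-C4 and N5-C2 have to be made, and no bond has to be broken outright. The step drawn here, read from left to right, is a 1,3-dipolar cycloaddition of an azimine to an alkene.

Start with the azimine. It is an open chain of three nitrogens, N1, N9 and N5. N1 is one end: it carries a methyl group and is joined to N9 by the double bond. N9 is the middle atom, and it carries the second methyl group and the formal positive charge. N5 is the other end: it carries a cyclopropyl group and the formal negative charge, and a single bond joins it to N9.

Now the alkene, a dihydrofuran: a five-membered ring of one oxygen and four carbons, with its double bond between C2 and C4. C4 carries the ring oxygen and one hydrogen. C2 carries a ring methylene group and one hydrogen.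

The pairing to keep straight: N1, the methyl end, bonds to C4, the carbon with the oxygen on it; N5, the cyclopropyl end, bonds to C2. N1-N9 drops to a single bond, and so does C4-C2. N9-N5 is drawn as a single bond on both sides. In the calculation the transition state is exo, and at the saddle point the reacting atoms form a ring of five atoms.

New in the product is a saturated five-membered ring of three nitrogens and two carbons, sharing the C2-C4 edge with the oxygen ring, and the formal charges on N9 and N5 are gone. C4 now bears N1, and C2 now bears N5.

Electronic energies in the gas phase, barriers from the separated molecules; both levels on geometries from B3LYP-D3(BJ)/def2-SVP. Between B3LYP/def2-SVP and B3LYP-D3(BJ)/def2-SVP this step's barrier moves by -10.4 kcal/mol: from 23.4 kcal/mol to 13.0 kcal/mol. In its class, 162 steps computed alike, the same change comes to -10.3 kcal/mol in the median and to between -11.6 kcal/mol and -8.5 kcal/mol in eight of ten: this step lies inside that span. The barrier at B3LYP/def2-SVP with the class's median added came within 1.8 kcal/mol of the barrier at B3LYP-D3(BJ)/def2-SVP in eight of ten or more of these steps: allow for as much on a next step of the class. For this step the sum is 13.1 kcal/mol and the barrier at B3LYP-D3(BJ)/def2-SVP 13.0 kcal/mol: 0.1 kcal/mol apart, within the allowance; without the median added the miss is 10.4 kcal/mol; this step is one of the 162 steps counted.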